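`CC(=O)Oc1cccc([C:8]#[N+:9][S-:1])c1.Br[C:5]#[CH:6]`

Start with the atoms that react, and look at what each one carries. In the first molecule you see a chain of three atoms, C8, N9 and S1. C8 is triply bonded to N9 and carries a benzene ring, N9 bears a formal plus charge, and S1 stands at the end of the chain with a formal minus charge. In the second molecule, `[CH:6]#[C:5]Br`, you see a carbon-carbon triple bond with bromine on C5 and hydrogen on C6. Here is the whole step for the acetoxy member: `CC(=O)Oc1cccc([C:8]#[N+:9][S-:1])c1.Br[C:5]#[CH:6]>>CC(=O)Oc1cccc(-[c:8]2[n:9][s:1][cH:6][c:5]2Br)c1`.

What happens to these atoms? Two bonds form, C8-C5 and S1-C6, and nothing breaks as drawn. The product `CC(=O)Oc1cccc(-c2nscc2Br)c1` carries a new ring of five atoms, with bromine on one of its carbons and the benzene ring on the neighbouring carbon. All eight members run this same step with the same second molecule.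

Where do they differ, then? In one group on the benzene ring, and that group stands on none of the reacting atoms. One ring carbon lies between the carbon that bears the group and the carbon that bears C8, and this placing is the same in all eight.

Now read the atom that ties each group to the ring. In the acetoxy member `CC(=O)Oc1cccc(C#[N+][S-])c1` and the methoxycarbonyloxy member `COC(=O)Oc1cccc(C#[N+][S-])c1` it is an oxygen, and that oxygen is bonded to a carbonyl carbon. In the ethoxy member `CCOc1cccc(C#[N+][S-])c1` it is also an oxygen, but a saturated chain hangs on it. In the methoxycarbonyl member `COC(=O)c1cccc(C#[N+][S-])c1`, the propanoyl member `CCC(=O)c1cccc(C#[N+][S-])c1` and the acetyl member `CC(=O)c1cccc(C#[N+][S-])c1`, a carbonyl carbon sits directly on the ring. In the ethyl member `CCc1cccc(C#[N+][S-])c1` and the methoxymethyl member `COCc1cccc(C#[N+][S-])c1` a saturated carbon sits there, and the methoxymethyl group holds an oxygen one atom further out. That gives you four families.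

So what does a change at that distance from C8 do to the barrier? Before any number, one convention: energies are given in electronic energy at ωB97M-V/def2-TZVP//B3LYP-D3(BJ)/def2-SVP in the gas phase, unless something else is named, and a barrier is counted from the separated molecules.

Begin with the two groups that join the ring through an oxygen bonded to a carbonyl: the barrier in electronic energy above the separated molecules at ωB97M-V/def2-TZVP//B3LYP-D3(BJ)/def2-SVP in the gas phase for the acetoxy member, 10.2 kcal/mol, and that for the methoxycarbonyloxy member, 10.8 kcal/mol, are about the same. The ethyl and ethoxy groups share a two-carbon chain, and the ethoxy group has an oxygen between that chain and the ring. For these two, the barrier in electronic energy above the separated molecules at ωB97M-V/def2-TZVP//B3LYP-D3(BJ)/def2-SVP in the gas phase for the ethyl member, 11.0 kcal/mol, and that for the ethoxy member, 11.7 kcal/mol, are about the same. Now set two of the carbonyl groups on the ring side by side: the barrier in electronic energy above the separated molecules at ωB97M-V/def2-TZVP//B3LYP-D3(BJ)/def2-SVP in the gas phase for the propanoyl member, 12.5 kcal/mol, is higher than that for the methoxycarbonyl member, 10.9 kcal/mol. The remaining two make a mixed couple, one carbonyl group and one saturated carbon: the barrier in electronic energy above the separated molecules at ωB97M-V/def2-TZVP//B3LYP-D3(BJ)/def2-SVP in the gas phase for the acetyl member, 10.7 kcal/mol, and that for the methoxymethyl member, 10.8 kcal/mol, are about the same. How wide is the whole spread? Over the eight members you have a range of 2.3 kcal/mol between the lowest and the highest value of the barrier in electronic energy above the separated molecules at ωB97M-V/def2-TZVP//B3LYP-D3(BJ)/def2-SVP in the gas phase in the series.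

What else changes from member to member? Ask about one quantity at a time, and begin with the energy released once the ring is closed. Take one member from each family. The family with oxygen and carbonyl offers a reaction energy of -91.4 kcal/mol in electronic energy between the separate, relaxed molecules of the two sides at ωB97M-V/def2-TZVP//B3LYP-D3(BJ)/def2-SVP in the gas phase for the acetoxy member. Among the carbonyls on the ring, the calculation has a reaction energy of -91.2 kcal/mol in electronic energy between the separate, relaxed molecules of the two sides at ωB97M-V/def2-TZVP//B3LYP-D3(BJ)/def2-SVP in the gas phase for the propanoyl member. The ethoxy group comes with a reaction energy of -89.7 kcal/mol in electronic energy between the separate, relaxed molecules of the two sides at ωB97M-V/def2-TZVP//B3LYP-D3(BJ)/def2-SVP in the gas phase for the ethoxy member. From the saturated family, you get a reaction energy of -89.8 kcal/mol in electronic energy between the separate, relaxed molecules of the two sides at ωB97M-V/def2-TZVP//B3LYP-D3(BJ)/def2-SVP in the gas phase for the ethyl member.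

Next, look at the saddle point itself. For the bonds, by bond order is meant the Wiberg bond order in the IAO basis, at B3LYP-D3(BJ)/def2-SVP. Where on the path does it stand? The transition state is early in all eight members. The optimised structure has C8-C5 at 2.39 Å and S1-C6 at 2.67 Å at the transition state of the acetoxy member. The propanoyl group gives C8-C5 at 2.40 Å and S1-C6 at 2.67 Å at the transition state of the propanoyl member, and the ethyl group gives C8-C5 at 2.40 Å and S1-C6 at 2.66 Å at the transition state of the ethyl member.

Which of the two new bonds has come further? Return to the acetoxy group. C8-C5 stands at 17% of its change in bond order at the transition state of the acetoxy member, and S1-C6 stands at 20% of its change in bond order. At the transition state of the acetoxy member, S1-C6 and C8-C5 are about equally far along.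

How evenly do the two bonds change across the families? Among the carbonyl-free groups you find a synchronicity of 0.89 at the transition state of the ethyl member, a synchronicity of 0.89 at the transition state of the ethoxy member and a synchronicity of 0.89 at the transition state of the methoxymethyl member. With a carbonyl on the ring you find a synchronicity of 0.91 at the transition state of the methoxycarbonyl member, a synchronicity of 0.91 at the transition state of the propanoyl member and a synchronicity of 0.90 at the transition state of the acetyl member. The two groups with oxygen and carbonyl give a synchronicity of 0.91 at the transition state of the acetoxy member and a synchronicity of 0.91 at the transition state of the methoxycarbonyloxy member.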